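`C[c:9]1[n:3][n:8][n:1](-c2cccc(-c3ccccn3)c2)[n:5]1`

Notes to self on this tetrazole, so I can rebuild the reasoning later. Groups first, read off the drawing: C9 carries the methyl group and N1 carries the aryl group, a benzene ring with a pyridine ring in the meta position, attached through the carbon next to the pyridine nitrogen. N5 is the ring atom bonded to both C9 and N1. The other way round the ring runs C9, N3, N8, N1. The ring has five atoms, one carbon and four nitrogens.

Full reaction with labels: `C[c:9]1[n:3][n:8][n:1](-c2cccc(-c3ccccn3)c2)[n:5]1>>C[C:9]#[N+:5][N-:1]c1cccc(-c2ccccn2)c1.[N:3]#[N:8]`. As drawn, from left to right, this step is a loss of dinitrogen from a 2,5-disubstituted tetrazole to a nitrile imine.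

Two bonds break, C9-N3 and N1-N8. Both are ring bonds, so the ring opens and N3 and N8 leave as one unit, the dinitrogen on the right. C9, N5 and N1 stay connected as a chain. On the right C9-N5 is drawn as a triple bond, with the methyl group still on C9, and N8-N3 is drawn as a triple bond as well. N5 carries a formal positive charge and N1 a formal negative charge, and N1 keeps the aryl group. The benzene ring and the pyridine ring are drawn alike on both sides.

Conventions for what comes: barriers are counted from the minimum at the reactant end of the path; unless something else is named they are given in electronic energy, in the gas phase, at B3LYP-D3(BJ)/def2-SVP. For the bonds, charges are IAO charges and bond orders are Wiberg bond orders in the IAO basis.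

The atoms to watch are C9, N3, N1 and N8, at the two bonds that break. On the climb, look at C9-N3 and N1-N8: at 51% of the stretch of the path in which the bonds change the electronic energy at B3LYP-D3(BJ)/def2-SVP in the gas phase is 37.6 kcal/mol above the minimum at the reactant end of the path, with C9-N3 at 1.64 Å (bond order 0.74), N1-N8 at 2.13 Å (0.40).

Do C9-N3 and N1-N8 change at once, or does one come after the other? Along the path C9-N3 lags behind N1-N8. N1-N8 reaches half of its change at 32% of the stretch of the path in which the bonds change, and C9-N3 reaches half of its change at 54% of that stretch.

Where along that stretch does the transition state lie? The transition state comes at 59% of that stretch. Judged by how far the bond changes have come, the transition state is late.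

How high does the saddle point stand? In the calculation the climb comes out as a barrier of 39.0 kcal/mol in electronic energy above the minimum at the reactant end of the path at B3LYP-D3(BJ)/def2-SVP in the gas phase. Beside it stands a barrier of 46.5 kcal/mol in electronic energy above the minimum at the reactant end of the path at ωB97M-V/def2-TZVP//B3LYP-D3(BJ)/def2-SVP in the gas phase. The path has a single stage.

Back to C9-N3 and N1-N8: at 98% of the stretch of the path in which the bonds change the electronic energy at B3LYP-D3(BJ)/def2-SVP in the gas phase is 26.1 kcal/mol above the minimum at the reactant end of the path, with C9-N3 at 2.44 Å (bond order 0.07), N1-N8 at 2.50 Å (0.07). The point at 98% of that stretch is not the path's end: its energy stands 8.4 kcal/mol above the minimum at the product end of the path. The calculation gives a reaction energy of 17.7 kcal/mol in electronic energy between the minima at the two ends of the path at B3LYP-D3(BJ)/def2-SVP in the gas phase.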